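The step as drawn is `[c:4]1([cH:8][cH:1][cH:7]c[c:10]1[C@]12OC[C@](C(C)(C)C)(CO1)CO2)[O:5][C:12](C)(C)[CH:11]=[CH2:6]>>CC(C)([C@]12CO[C@]([C:10]3=C[CH:7]=[CH:1][C@H:8]([CH2:6][CH:11]=[C:12](C)C)[C:4]3=[O:5])(OC1)OC2)C`. On seeing it, the forecaster thought of the benzene ring of the reactant, which the step should give up. The reaction is the Claisen rearrangement of an allyl aryl ether.

In the reactant, O5 links C4 of the benzene ring to C12, and C12 bears two methyl groups and the vinyl unit of C11 and C6. The ring neighbours of C4 are C10, which carries a cage carbon with three oxygen atoms, and C8, which bears a hydrogen. In the product, C6-C8 has formed and C12-O5 has broken. C8 now bears a hydrogen and the new side chain, and O5 is a carbonyl oxygen on C4. O5-C4 turns into a double bond, as do C11-C12 and C1-C7. C6-C11 becomes single, as do C4-C8, C8-C1 and C4-C10.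

The forecaster reasoned that the loss of the benzene ring would set the barrier of the parent ether in the gas phase. The two methyl groups on C12 should lower the barrier here in two ways. The tertiary allylic carbon-oxygen bond should be weaker, and the partial positive charge on C12 should be stabilised as O5 departs. The forecaster judged that C6, an unhindered methylene end, would reach C8 with no penalty. The forecaster thought that the orthoester oxygens at the far ortho position would have only a small effect. The forecaster concluded that the barrier should lie below that of the parent.

The forecaster pictured a transition state with bond breaking ahead of bond making. The substituted C12 should stabilise a fragment pair of allyl cation and phenoxide character, so C12-O5 should stretch beyond its length in the parent. The forecaster expected C6-C8 to remain the longer of the two, because a bond that costs the benzene ring should form late.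

The origin of the energies and geometries is OrbMol v2 (a neural network potential). Throughout, the scale is gas-phase electronic energy, from the starting minimum. For the height of the step, the calculation arrives at a barrier that comes to 37.0 kcal/mol. The blind forecast of 31.0 kcal/mol for the barrier came out 6.0 kcal/mol too low. This step carries a 9.7 kcal/mol reaction energy between the path's two minima. The path started from one starting conformer.

Next come the bonds themselves. GFN2-xTB gave the Wiberg bond orders. The two bonds that form and break carry a C6-C8 bond order of 0.32 in the transition state and a C12-O5 bond order of 0.27. The bond from C4 to O5 has an O5-C4 bond order of 1.46. The allyl unit carries a C11-C12 bond order of 1.39 and a C6-C11 bond order of 1.50. The ring bonds at C8 carry a C4-C8 bond order of 1.19 and a C8-C1 bond order of 1.29. Two other ring bonds carry a C4-C10 bond order of 1.17 and a C1-C7 bond order of 1.56.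

Now the distances. The forming bond shows C6-C8 at 2.18 Å at the saddle, next to C6-C8 at 1.56 Å at the product end. The blind forecast of 2.50 Å for C6-C8 in the transition structure ended up 0.32 Å too long. The breaking bond shows a C12-O5 distance of 1.45 Å in the path's first minimum, next to C12-O5 at 2.13 Å at the saddle point. The forecast of 2.35 Å for C12-O5 lay 0.22 Å too long. The potential aims to copy ωB97M-V/def2-TZVPD. A shift fitted to DFT on steps of this kind lowered the energy of the saddle point by three tenths of a kcal/mol.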